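Groups on the reacting atoms come straight off the drawing: `C[C@:2]12[C@@H]([N+](=O)[O-])[C@H](C(F)(F)F)[C@H:5]([N:1]=[N:6]1)[N:4]=[N:7]2>>C[C:2]1=[N:6][N:1]=[CH:5][C@@H](C(F)(F)F)[C@@H]1[N+](=O)[O-].[N:4]#[N:7]`.

C2 carries a methyl group and no hydrogen; its other neighbours are N6, N7 and a ring carbon that bears the nitro group. C5 carries one hydrogen; its other neighbours are N1, N4 and a ring carbon that bears the trifluoromethyl group. Those two substituted carbons have no labels of their own, and they are bonded to each other. So the nitro group stands next to C2, the trifluoromethyl group stands next to C5, and the methyl group stands directly on C2. N1, N4, N6 and N7 carry no substituents. The nitro group is drawn with formal charges, plus on its nitrogen and minus on one oxygen, and the molecule as a whole is neutral.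

Now the skeleton. The reactant is a bicycle with C2 and C5 as its bridgeheads. Three bridges join them: N6 and N1, double-bonded to each other; N7 and N4, also double-bonded to each other; and the two substituted carbons. Any two of these bridges make a six-membered ring with the bridgeheads. The organic product `CC1=NN=C[C@@H](C(F)(F)F)[C@@H]1[N+](=O)[O-]` has a single six-membered ring, and the other product is `N#N`.

The step drawn here, read from left to right, is a retro-Diels-Alder loss of dinitrogen from the bicyclic adduct of an azine and an alkene.

Two bonds break in this step: C2-N7 and N4-C5. These two breaks remove the bridge made of N4 and N7, and that pair leaves as dinitrogen. Each bridgehead gives up one bond to nitrogen and keeps one: C2 stays bonded to N6, and C5 stays bonded to N1. No bond forms between atoms that were apart in the reactant. What else changes as drawn is bond type. C2-N6 rises to a double bond. C5-N1 rises to a double bond. N1-N6 drops to a single bond. N7-N4 is double in the reactant and triple in the dinitrogen. The ring that stays runs C2, N6, N1, C5, then the carbon with the trifluoromethyl group, then the carbon with the nitro group, and back to C2. The methyl group stays on C2, the hydrogen stays on C5, and the nitro and trifluoromethyl groups stay on their carbons.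

How far a bond has come means the share that it has made of its change in Wiberg bond order between the path's two ends; energies are electronic, at B3LYP-D3(BJ)/def2-SVP, in the gas phase, counted from the minimum at the reactant end of the path. This step's barrier is 8.1 kcal/mol and its reaction energy -37.9 kcal/mol. At the saddle point C2-N7 measures 1.82 Å (bond order 0.56) and N4-C5 measures 1.79 Å (bond order 0.59). 40%: so far, on the mean, the two breaking bonds have come at the saddle point; over 376 steps of the class, computed alike, the median is 39%, and the middle eight tenths run from 36% to 42%: this step lies inside that span. These steps split at their median reaction energy, -35.3 kcal/mol: the more downhill half has its saddle points at a median of 38%, the other half at 39%: within a point of each other: in this class the two halves do not part; this step is of the more downhill half. Three classes, computed alike and ordered by their median reaction energies, each with that median and, behind it, the median of how far the bonds have come at its saddle points: this step's own class, 376 steps: -35.3 kcal/mol, 39%; 109 steps of the kind a transfer of two hydrogens from formic acid to an imine, drawn as one step: -19.2 kcal/mol, 49%; 181 steps of the kind a 1,3-silyl shift of an allylsilane: +4.2 kcal/mol, 51%. Eight of ten or more of the steps of this step's class keep within 3 points of its median; allow for as much on a next step of the class.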